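The question is how high the barrier of this step is, and how that number depends on the kind of energy quoted.

In `FC(F)[C:3]#[N+:7][S-:2].C/[N:1]=[CH:8]/CCC#N>>C[N:1]1[S:2][N:7]=[C:3](C(F)F)[C@H:8]1CCC#N`, the difluoromethyl group sits on C3, which is joined to N7, and N7 carries S2; the formal charges are plus on N7 and minus on S2. On the other partner, a methyl group sits on N1, and C8 carries one hydrogen and a chain of two methylene units that ends in a cyano group. Reading across the arrow, two bonds form, C3-C8 and S2-N1. C8-N1 drops to a single bond, and C3-N7, drawn triple on the left, stands double on the right. The product holds a five-membered ring with sulfur between two nitrogens.

The step drawn here, read from left to right, is a 1,3-dipolar cycloaddition of a nitrile sulfide to an imine. This way round is one of two ways in which these two partners could add; calculation alone does not settle which way such partners take in an experiment.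

What is open is this. How high does the saddle point stand above the separated molecules? Where does that height go once zero-point energy enters, and where in enthalpy and free energy? What do the treatment of low modes and the standard state do to it? And where does the step end?

The level is ωB97M-V/def2-TZVP//B3LYP-D3(BJ)/def2-SVP in the gas phase, the energies are given in electronic energy and a barrier is counted from the separated molecules, unless something else is named. On this footing the step has a barrier that comes to 12.0 kcal/mol above the separated molecules, in electronic energy at ωB97M-V/def2-TZVP//B3LYP-D3(BJ)/def2-SVP in the gas phase.

The zero-point term comes in next, and the saddle point now stands at a barrier that comes to 12.9 kcal/mol above the separated molecules, in electronic energy with zero-point energy at ωB97M-V/def2-TZVP//B3LYP-D3(BJ)/def2-SVP in the gas phase. At B3LYP-D3(BJ)/def2-SVP in the gas phase, electronic energy with zero-point energy in place of electronic energy moves the barrier, counted from the separated molecules, by 0.9 kcal/mol: the two values count as about the same.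

The step in enthalpy shows a barrier that comes to 12.3 kcal/mol above the separated molecules, in enthalpy at ωB97M-V/def2-TZVP//B3LYP-D3(BJ)/def2-SVP in the gas phase. At B3LYP-D3(BJ)/def2-SVP in the gas phase, enthalpy in place of electronic energy moves the barrier, counted from the separated molecules, by 0.3 kcal/mol: the two values count as about the same.

Free energy is the next kind, and here the step has a barrier that comes to 27.1 kcal/mol above the separated molecules, in free energy (harmonic, 1 atm) at ωB97M-V/def2-TZVP//B3LYP-D3(BJ)/def2-SVP in the gas phase. At B3LYP-D3(BJ)/def2-SVP in the gas phase, free energy (harmonic, 1 atm) in place of electronic energy raises the barrier, counted from the separated molecules, by 15.1 kcal/mol.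

The treatment of the low modes is the next choice, and the step then shows a barrier that comes to 27.2 kcal/mol above the separated molecules, in free energy (low modes after Grimme, 1 atm) at ωB97M-V/def2-TZVP//B3LYP-D3(BJ)/def2-SVP in the gas phase.

The standard state of a free energy for dissolved species is a reference molar concentration of each species, which takes the place of a reference gas pressure.

With that reference, the harmonic treatment gives a barrier that comes to 25.2 kcal/mol above the separated molecules, in free energy (harmonic, 1 M) at ωB97M-V/def2-TZVP//B3LYP-D3(BJ)/def2-SVP in the gas phase. The treatment after Grimme gives a barrier that comes to 25.3 kcal/mol above the separated molecules, in free energy (low modes after Grimme, 1 M) at ωB97M-V/def2-TZVP//B3LYP-D3(BJ)/def2-SVP in the gas phase.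

The last point is where the step leads. The path shows a -24.0 kcal/mol reaction energy between the minima at the two ends of the path, in electronic energy at B3LYP-D3(BJ)/def2-SVP in the gas phase. The step has a -35.6 kcal/mol reaction energy between the minima at the two ends of the path, in electronic energy at ωB97M-V/def2-TZVP//B3LYP-D3(BJ)/def2-SVP in the gas phase.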